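In `CC(C)[SiH2:2][C:4](C)=[O:6]>>CC(C)[SiH2:2][O:6][C:4]C` the bond to be made is Si2-O6 and the bond to be broken is Si2-C4. The step drawn here, read from left to right, is a 1,2-shift of silicon from carbon to oxygen in an acylsilane.

Which atoms take part, and what does each carry in the reactant? C4 is the carbonyl carbon. It has three neighbours: a methyl group, O6 through a double bond, and Si2 through a single bond. O6 is bonded to C4 alone. Si2 has four neighbours: C4, two hydrogens, and the central carbon of an isopropyl group.

What stays as it is? The methyl group remains on C4. The isopropyl group remains on Si2, and so do both hydrogens on that atom. No hydrogen changes its place, and no atom enters or leaves: the two sides of the drawing hold the same atoms, and neither side carries a formal charge. The whole change lies among Si2, C4 and O6.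

What happens among those three atoms? Si2-C4 breaks and Si2-O6 forms, and C4-O6 drops to a single bond.

What is new in the product? O6 now bridges Si2 and C4, each through a single bond. Si2 again has four neighbours, with O6 standing where C4 stood. C4 now bears two groups, the methyl group and O6, and no hydrogen: as drawn, it is a carbene carbon.

Barriers from the reactant at its lowest located minimum, in electronic energy, in the gas phase, on geometries optimised at B3LYP-D3(BJ)/def2-SVP.

This step's barrier is 36.6 kcal/mol at B3LYP-D3(BJ)/def2-SVP and 29.3 kcal/mol at ωB97M-V/def2-TZVP: it moves by -7.3 kcal/mol. That move has a median of -7.1 kcal/mol in its class (81 steps computed alike) and runs from -7.7 kcal/mol to -6.7 kcal/mol in eight of ten: this step lies inside that span. For a next step of this class computed alike: add the class's median to the barrier at B3LYP-D3(BJ)/def2-SVP and allow for 0.6 kcal/mol: in eight of ten or more of these steps the sum lay that near the barrier at ωB97M-V/def2-TZVP. For this step too the sum came within the allowance: 29.5 kcal/mol, 0.2 kcal/mol from its barrier at ωB97M-V/def2-TZVP; taken as it is, the barrier at B3LYP-D3(BJ)/def2-SVP misses that at ωB97M-V/def2-TZVP by 7.3 kcal/mol; this step is itself among the 81 steps counted.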